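Which new bond does this molecule make, and how much energy does it ask for?

The reaction as drawn is `FC(c1ccc(CN(c2cc(N)c([c:8]c2)N(C(CC(C)(C)C)=O)C[CH:4]=[CH2:6])C)cc1)(F)F>>C(C)(C)(CC(=O)N1C[CH:4][CH2:6][c:8]2cc(cc(c12)N)N(Cc1ccc(C(F)(F)F)cc1)C)C`.

Which bonds have to change? In the reactant, C8 is a ring carbon of the arene that bears no hydrogen and has one unpaired electron. C6 is the methylene end of the allyl group. One bond forms, C6-C8, and the double bond C6-C4 drops to a single bond. In the product, the unpaired electron stands on C4.

What links the two reacting carbons, and what sits nearby? The ring neighbour of C8 carries the amide nitrogen, and that nitrogen carries both the allyl group and the carbonyl group. On the far side of that ring carbon stands an amino group, and opposite it on the arene stands the tertiary amine with its methyl and benzyl groups. The other ring neighbour of C8 bears only hydrogen.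

Read left to right, the step is a six-membered ring closure by an aryl radical on an allyl group.

How long are the two changing bonds at the transition state? The optimised saddle point has C6-C8 measuring 2.33 Å at the saddle, beside a C6-C4 length of 1.35 Å at the transition state.

And in the two minima? The reactant has C6-C4 measuring 1.32 Å in the path's first minimum. The product has C6-C4 at 1.49 Å at the path's end and a C6-C8 distance of 1.51 Å at the product end of the path.

How high is the barrier, and where does the step finish? For the energies, gas-phase electronic energy is meant, measured from the minimum at the start of the path.

Coordinates and energies were produced by the neural network potential OrbMol v2.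

The climb to the transition state comes out as a 5.8 kcal/mol barrier. The path started from a single initial conformer.

For the step as a whole, the calculation finds a -37.6 kcal/mol reaction energy from start to end of the path. The potential approximates ωB97M-V in def2-TZVPD.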